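`COC(=O)[C:9](C#N)=[N+:1]=[N-:3].C[C:7]#[C:8]Br`

Two bonds have to be made, C9-C7 and N3-C8. As drawn, none has to be broken. The starting materials are the diazo compound `COC(=O)[C:9](C#N)=[N+:1]=[N-:3]` and the bromoalkyne `C[C:7]#[C:8]Br`, and the outcome is the ring compound `COC(=O)[C@:9]1(C#N)[N:1]=[N:3][C:8](Br)=[C:7]1C`.

What do the drawn structures say about the atoms involved? C9 carries a methyl ester group and a cyano group and is doubly bonded to N1, which bears a formal positive charge. N3 is the terminal nitrogen and bears the formal negative charge. In the alkyne, C7 carries the methyl group and C8 carries the bromine. C9 joins C7 and N3 joins C8, so a ring of five atoms closes: C9, N1, N3, C8, C7.

What happens to the bonds already present? C9-N1 drops to a single bond. The triple bond C7-C8 is drawn as a double bond in the product. The formal charges on the two nitrogens are gone in the product, and C9 ends with four single bonds.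

That leaves several things open. How long are the two new bonds at the top of the climb? Where on the path does that top lie? Has one of the new bonds come further than the other there? How high is the barrier?

Two conventions are needed for the answers. On the energies, what follows is electronic energy at B3LYP-D3(BJ)/def2-SVP in the gas phase wherever nothing else is named, with each barrier counted from the complex of the two partners. On the bonds, the bond orders are of Wiberg's kind, in the IAO basis.

Does the path pause anywhere between the two ends? In the calculation, the path has a single stage.

Where is the saddle point? The reacting atoms form a ring of five atoms there, with the ester carbonyl group s-trans to the C9-N1 bond, and the transition state lies at 33% of the stretch of the path in which the bonds change. The things to look at in the molecule are the two gaps that close the ring, the one from C9 and the one from N3: 33% into the stretch of the path in which the bonds change, the electronic energy at B3LYP-D3(BJ)/def2-SVP in the gas phase stands at 25.5 kcal/mol above the complex of the two partners; C9-C7 is 2.35 Å long (bond order 0.24), N3-C8 is 2.14 Å long (0.32).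

How is this position to be judged? By the computed bond orders, judged by how far the bond changes have come, the transition state is early.

Which of the two new bonds has come further at that point? The calculation finds that at the transition state, N3-C8 and C9-C7 are about equally far along.

Where along the way does each new bond pass the midpoint of its change? For the carbon-carbon bond, C9-C7 reaches half of its change at 53% of the stretch of the path in which the bonds change. For the nitrogen-carbon bond, N3-C8 reaches half of its change at 50% of that stretch.

What does the ring look like near the product end? The same two distances are the ones to watch, now beside the energy relative to the starting complex: 98% into the stretch of the path in which the bonds change, the electronic energy at B3LYP-D3(BJ)/def2-SVP in the gas phase stands at 21.5 kcal/mol below the complex of the two partners; C9-C7 is 1.63 Å long (bond order 0.90), N3-C8 is 1.49 Å long (1.03).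

How high is the climb? The path's own level yields a barrier in electronic energy above the complex of the two partners at B3LYP-D3(BJ)/def2-SVP in the gas phase that comes to 25.5 kcal/mol. On the same geometries, the second level returns a barrier in electronic energy above the complex of the two partners at ωB97M-V/def2-TZVP//B3LYP-D3(BJ)/def2-SVP in the gas phase that comes to 28.4 kcal/mol.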